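Question: for the fragmentation `N[C@H:9]([C:8](=O)O)[C@@H:7](O)[O:4]O>>N/[CH:9]=[CH:7]\O.O=[C:8](O)[O:4]O`, which bonds change, how far has each come at the saddle point, and how high is the barrier?

The answer begins with the drawn reactant, `N[C@H:9]([C:8](=O)O)[C@@H:7](O)[O:4]O`. C9 carries an amino group, a hydrogen, the carboxyl carbon C8 and the neighbouring carbon C7. C7 carries a hydroxyl group, a hydrogen and the hydroperoxy group, bound through O4. C8 is the carbon of a carboxylic acid group. In the products, `N/[CH:9]=[CH:7]\O` and `O=[C:8](O)[O:4]O`, O4 sits on C8. Between the two drawings C8-O4 forms, C9-C8 breaks and C7-O4 breaks, and C7-C9 rises to a double bond. The four reacting atoms O4, C7, C9 and C8 make up a ring of four atoms at the transition state.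

The forecaster reasoned that overlap at the shifting oxygen would be poor in so small a ring. It thought that the amino group, the hydroxyl group and the carbonyl group would help somewhat. The forecaster judged the bond from C9 to the carboxyl carbon to be strong, and it therefore expected a costly step. The forecaster argued that attack of a peroxide oxygen on a carbonyl carbon should be easier to begin than cleavage of a carbon-carbon bond. O4 was therefore expected to stand fairly close to C8 at the saddle point, with C9-C8 expected to be stretched only in part. Measured by change in bond order, the forming bond should then be the further along of the two.

The RGD1 data set gives the saddle point and the energies: electronic energies at B3LYP-D3/TZVP in the gas phase, each side as the set optimised it, each molecule on its own. Ours, on the set's geometries, are the bond orders (Wiberg, IAO basis) and the IAO charges, at B3LYP-D3(BJ)/def2-SVP. The set assigned the saddle point to this reaction with a trained classifier, and it reports no path followed from it at a DFT level.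

The optimised saddle point has lengths of 1.49 Å for C8-O4 and 1.75 Å for C9-C8 and 2.33 Å for C7-O4 at the transition state. For the new carbon-oxygen contact, the forecast of 1.85 Å for C8-O4 came out 0.36 Å too long. The forecast of 2.05 Å for C9-C8 came out 0.30 Å too long.

How far has each bond come? The bond orders answer this: C8-O4 has made 75% of its change in bond order, and C9-C8 has made 35% of its change in bond order. The third bond is the one from C7 to the peroxy oxygen: C7-O4 has made 88% of its change in bond order. The carbon-carbon bond of the coming alkene appears as C7-C9 with a bond order of 1.18. Concerning the pair C8-O4 and C9-C8, the forecast that C8-O4 would be further along than C9-C8 at the transition state holds: C8-O4 is further along than C9-C8 at the transition state; by the shares of their change, 75% for C8-O4 and 35% for C9-C8. Among the two breaking bonds, C7-O4 is further along than C9-C8 at the transition state. As to where the saddle point stands between the two sides, this is a late transition state.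

How high is the barrier? The calculation gives a 52.1 kcal/mol barrier above the reactant. On this energy, the blind forecast of 45.0 kcal/mol for the barrier came out 7.1 kcal/mol too low. Comparing the two sides yields a reaction energy that comes to 25.0 kcal/mol. The way back has a reverse barrier of 27.2 kcal/mol above the separate products.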